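`[Rh+2:6]<-1<-2<-3<-4([O:1]C(C(C)(C)C)=[O:3])(<-[n:4]5c(C#N)c(C#N)nc(c5-c5cccc[cH:5]5)-c5ccccc5)<-[c]5(C)[c-]1(C)[c]4([c]3([c]25C)C)C>>[Rh+2:6]<-1<-2<-3<-4<-5([c:5]6ccccc6-c6c(-c7ccccc7)nc(c(C#N)[n:4]56)C#N)(<-[c]5([c-]4([c]3(C)[c]2([c]51C)C)C)C)<-[O:1]=C([OH:3])C(C)(C)C`

We start at the cyano groups on neighbouring carbons of the pyrazine ring and walk round to N4, the ring nitrogen that holds Rh6. The other carbon beside N4 carries an aryl ring, and the ortho carbon of that aryl is C5, with H5 on it; the next pyrazine carbon carries a phenyl. Reaching the metal, we list what sits on it. The ligands on Rh6 at the start include pentamethylcyclopentadienyl and pivalate. O1 is the oxygen on Rh6, and O3 is the free oxygen on the same carboxylate carbon. At the start C5 touches Rh6, though the drawing shows no bond. In the drawing Rh6-C5 and H5-O3 form while C5-H5 breaks. As drawn, the step is a metalation of an aromatic carbon by rhodium, with the proton passed to a bound carboxylate. The system is a singly charged cation, computed without a counterion. The source of energies and structures is OrbMol v2, which is a neural network potential. Opening the carboxylate chelate comes before this step and is not in the barrier. This is a single step of the cycle, from a complex taken as formed.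

The blind forecast saw the drawing, the type of step and a note on the start, and no number. It took the metal for a cationic half-sandwich center, kept electrophilic by the charge despite the strongly donating methylated ring, and it judged N4 a poor donor, drained by the cyano groups, which left Rh6 hungry for electrons, ready to hold C5 side-on and to acidify H5. With C5 already touching Rh6 and O3 free and basic, it reasoned that much of the organizing cost had been paid and that the step was mainly a short proton shuttle, helped by a somewhat stronger carboxylate base. Against this it set the cyano group beside N4 and the neighbouring phenyl, which it took to crowd the methylated ring as the metallacycle closed and the aryl twisted toward planarity (mistakenly in the case of the phenyl, which points away from the metal and crowds the aryl instead), and it settled on a modest barrier. For the energy change it weighed a strong new metal-carbon bond and a neutral acid staying on the metal through its carbonyl oxygen, perhaps with a hydrogen bond, against the lost electrostatic hold of the anionic carboxylate and a strained chelate on a weak donor, and it committed to slightly downhill. It pictured a fairly central saddle, with the metal-carbon bond nearly formed, C5-H5 well stretched, and the proton moving toward O3 but not yet transferred.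

Now the calculation, distances first. In the first minimum Rh6-C5 is 2.65 Å, at the saddle point 2.24 Å, in the second minimum 2.04 Å. For Rh6-C5 in the transition structure the guess stood at 2.19 Å, 0.05 Å too short. C5-H5 is 1.09 Å in the first minimum and 1.34 Å at the transition state. The guess of 1.35 Å for C5-H5 at the transition state ended up 0.01 Å too long. H5-O3 runs from 1.31 Å at the saddle to 0.98 Å in the second minimum. Rh6-N4 goes from 2.17 Å through 2.16 Å in the transition structure to 2.12 Å. Rh6-O1 is 2.09 Å in the transition structure, against 2.04 Å in the first minimum and 2.16 Å in the second minimum. At the transition state the angle O1-Rh6-C5 comes to 100°. The angle N4-Rh6-C5 goes from 76° in the transition structure to 78° in the second minimum. OrbMol v2 aims to copy ωB97M-V/def2-TZVPD; a small network trained at this level on like steps corrected its electronic energies. Zero-point energy is left out of the electronic energies, while a hydrogen moves in this step. Gas-phase electronic energy is meant, counted from the first minimum. On that scale the path carries a barrier that comes to 8.5 kcal/mol. The path began from one initial conformer. The guess of 12.0 kcal/mol for the barrier lay 3.5 kcal/mol too high. The step ends 5.7 kcal/mol below its start. The guess of -2.0 kcal/mol for the end minus the start proved 3.7 kcal/mol too high. Our last entry on the board is 14.2 kcal/mol for the reverse step.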